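Which of the two ring closures open to `Fc1ccccc1C#[N+][S-]` and `C=CSC` has the lower barrier, and how do the two transition states differ?

In the first molecule, drawn with labels as `Fc1ccccc1[C:7]#[N+:1][S-:3]`, the fluorophenyl group sits on C7, C7 is triple-bonded to N1, and N1 carries S3 at the end of the chain, with a formal positive charge on N1 and a formal negative charge on S3. In the second, `CS[CH:5]=[CH2:4]`, a methylthio group sits on C5, and C5 is double-bonded to C4, a bare methylene end. The chain from C7 through N1 to S3 has two ends and the alkene has two carbons, so two pairings are possible.

The path named substituted carbon at carbon is `Fc1ccccc1[C:7]#[N+:1][S-:3].CS[CH:5]=[CH2:4]>>CS[C@@H:5]1[C:7](c2ccccc2F)=[N:1][S:3][CH2:4]1`. In it C7-C5 forms and S3-C4 forms, joining the carbon that bears the methylthio group to the carbon that bears the aryl ring, and the product is `CS[C@H]1CSN=C1c1ccccc1F`. The path named substituted carbon at sulfur is `Fc1ccccc1[C:7]#[N+:1][S-:3].CS[CH:5]=[CH2:4]>>CS[C@H:5]1[S:3][N:1]=[C:7](c2ccccc2F)[CH2:4]1`. In it C7-C4 forms and S3-C5 forms, and the carbon that bears the methylthio group stands next to the ring sulfur in `CS[C@@H]1CC(c2ccccc2F)=NS1`. Each product is a five-membered ring. Both paths are single reaction steps.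

The forecaster reasoned that lone-pair donation from the methylthio sulfur would push electron density onto C4. C7 was expected to be the electrophilic end of the chain. The forecaster expected that the controlling orbital interaction would join C7 to C4. It reasoned that S3 would then close onto C5, where the methylthio group should stabilize any developing cationic character. The forecaster also reasoned that the aryl-bearing C7 would accept the substituted carbon less easily than the bare sulfur end would. The forecaster expected that the substituted carbon at sulfur path would have the lower barrier.

Barriers are counted from the separated molecules; unless something else is named they are given in electronic energy, in the gas phase, at ωB97M-V/def2-TZVP//B3LYP-D3(BJ)/def2-SVP. The blind forecast that the substituted carbon at sulfur path would have the lower barrier does not hold: the barrier in electronic energy above the separated molecules at ωB97M-V/def2-TZVP//B3LYP-D3(BJ)/def2-SVP in the gas phase on the substituted carbon at carbon path, 10.9 kcal/mol, and that on the substituted carbon at sulfur path, 10.8 kcal/mol, are about the same.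

The geometry of each saddle point comes next. By bond order is meant the Wiberg bond order in the IAO basis, by charge the IAO charge, at B3LYP-D3(BJ)/def2-SVP. Each path forms two bonds, and the question is how far apart their atoms stand. The atoms of the two new bonds stand apart by 2.27 Å for C7-C5 and 2.63 Å for S3-C4 at the transition state of the substituted carbon at carbon path. At the transition state of the substituted carbon at carbon path, S3-C4 and C7-C5 are about equally far along. The other path has 2.16 Å for C7-C4 and 2.97 Å for S3-C5 at the transition state of the substituted carbon at sulfur path. Placed along the reaction coordinate, the transition state is early in both paths.

Now the two barriers can be set side by side: the barrier in electronic energy above the separated molecules at ωB97M-V/def2-TZVP//B3LYP-D3(BJ)/def2-SVP in the gas phase of the substituted carbon at sulfur path and that of the substituted carbon at carbon path lie 0.1 kcal/mol apart, which counts as about the same. The substituted carbon at sulfur path and the substituted carbon at carbon path lie too close to name a winner.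

The two saddle points can then be compared atom by atom, starting with the aryl-bearing carbon. The charge on C7 at the transition state of the substituted carbon at carbon path, 0.11 e, and that at the transition state of the substituted carbon at sulfur path, 0.09 e, are about the same. At the sulfur end of the chain, the charge on S3 at the transition state of the substituted carbon at sulfur path, -0.02 e, is more negative than that at the transition state of the substituted carbon at carbon path, 0.06 e. The two carbons of the vinyl group carry -0.28 e on C5 at the transition state of the substituted carbon at carbon path and -0.27 e on C4. On the other path they carry -0.33 e on C4 at the transition state of the substituted carbon at sulfur path and -0.24 e on C5.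

Between the two ring products, the reaction energy in electronic energy between the separate, relaxed molecules of the two sides at ωB97M-V/def2-TZVP//B3LYP-D3(BJ)/def2-SVP in the gas phase on the substituted carbon at carbon path, -51.3 kcal/mol, and that on the substituted carbon at sulfur path, -52.2 kcal/mol, are about the same. Finally, the barrier in electronic energy above the separated molecules at B3LYP-D3(BJ)/def2-SVP in the gas phase on the substituted carbon at sulfur path, 4.5 kcal/mol, is lower than that on the substituted carbon at carbon path, 6.1 kcal/mol.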